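`C/[CH:5]=[NH+:4]\[C-:2](N)C#N.[CH4:3]`

Look at the left-hand partner with me, and start with the atoms that carry the formal charges. C2 bears the formal negative charge, and it also carries an amino group and a cyano group. Its neighbour N4 bears the formal positive charge and one hydrogen, and N4 is joined by a double bond to C5. C5 in turn carries a methyl group and one hydrogen. The other partner is methane, and you need only one of its four carbon-hydrogen bonds, the one from C3 to H3. Here is the reaction as drawn: `C/[CH:5]=[NH+:4]\[C-:2](N)C#N.[CH4:3]>>C[CH:5]([NH:4][CH:2](N)C#N)[CH3:3]`

Now compare the two sides atom by atom. On the right the former H3 sits on C2, so C2-H3 forms and C3-H3 breaks. C3 has become a methyl group on C5, so C5-C3 forms. That makes two bonds that form and one that breaks. C5 now holds two methyl groups, and C5-N4 drops to a single bond. The formal charges on C2 and N4 are gone on the right. The amino and cyano groups stay on C2 on both sides of the arrow.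

You will need two conventions for the numbers. Barriers are counted from the complex of the two partners; unless something else is named they are given in electronic energy, in the gas phase, at B3LYP-D3(BJ)/def2-SVP. Bond orders are Wiberg bond orders in the IAO basis.

Start on the reactant side of the path and keep your eye on H3, with C3 and C2 on either side of it, and on C5. 24% into the stretch of the path in which the bonds change, the electronic energy at B3LYP-D3(BJ)/def2-SVP in the gas phase stands at 31.8 kcal/mol above the complex of the two partners; C2-H3 is 1.74 Å long (bond order 0.12), C5-C3 is 2.48 Å long (0.09), C3-H3 is 1.11 Å long (0.84).

How high is the pass that H3 has to cross on its way from C3 to C2? The calculation finds a barrier in electronic energy above the complex of the two partners at B3LYP-D3(BJ)/def2-SVP in the gas phase that comes to 45.2 kcal/mol. Beside it stands a barrier in electronic energy above the complex of the two partners at ωB97M-V/def2-TZVP//B3LYP-D3(BJ)/def2-SVP in the gas phase that comes to 43.2 kcal/mol.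

Where does the transition state lie? The transition state comes at 43% of the stretch of the path in which the bonds change. And how far have the bond changes come there? Judged by how far the bond changes have come, the transition state is central. The path has a single stage.

Now pass the transition state and look again at H3, C3 and C5. 75% into the stretch of the path in which the bonds change, the electronic energy at B3LYP-D3(BJ)/def2-SVP in the gas phase stands at 23.9 kcal/mol above the complex of the two partners; C2-H3 is 1.12 Å long (bond order 0.84), C5-C3 is 2.15 Å long (0.79), C3-H3 is 1.90 Å long (0.06).

The point at 75% of that stretch is not the path's end: its energy stands 50.7 kcal/mol above the minimum at the product end of the path. The calculation gives a -26.8 kcal/mol reaction energy in electronic energy between the minima at the two ends of the path at B3LYP-D3(BJ)/def2-SVP in the gas phase. With the geometries unchanged, a better level, ωB97M-V/def2-TZVP, gives this step a reaction energy of -37.4 kcal/mol.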